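`COC[C:7]#[N+:6][CH-:5]/[CH:1]=[N:4]/C`

A methoxymethyl group sits on C7 and a methyl group on N4, the two atoms that become bonded in `COC[C:7]#[N+:6][CH-:5]/[CH:1]=[N:4]/C>>COC[c:7]1[n:4](C)[cH:1][cH:5][n:6]1`. As drawn, from left to right, this step is a ring closure of a C-imidoyl nitrile ylide to an imidazole. In the reactant, C7 is triply bonded to N6, which carries a formal positive charge; N6 is joined to C5, a carbon with one hydrogen and a formal negative charge; C5 is joined to C1, which has one hydrogen and a double bond to N4. The new bond C7-N4 closes a five-membered ring of C7, N4, C1, C5 and N6. Drawn with localised bonds, the product shows three further changes: C7-N6 drops to a double bond, C5-C1 rises to a double bond, and C1-N4 drops to a single bond. Both formal charges are gone in the product, whose N4 is bonded to three carbons. The zero of every barrier is the reactant at its lowest located minimum; the level is B3LYP-D3(BJ)/def2-SVP throughout, and the kind of energy is electronic; no structure was relaxed in a solvent model: each such model acts on the gas-phase geometries as they are. For this step a barrier of 3.6 kcal/mol in the gas phase stands beside one of 4.2 kcal/mol in a conductor-like polarizable continuum model of acetonitrile, a shift of +0.6 kcal/mol with the change of medium. Taking the 64 counted steps of the class together, the shifts centre on a median of +0.9 kcal/mol, with eight of ten inside +0.4 kcal/mol to +1.3 kcal/mol; this step belongs to those counted and lies within that span. With a further step of the class in view, to get the barrier in the conductor-like model of acetonitrile, add 0.9 kcal/mol to the one in the gas phase; the margin on that is 0.5 kcal/mol, the span's greatest distance from the median; the margin tells how well the one medium's barrier can stand in for the other's, nothing on the continuum model's accuracy; with 0.5 kcal/mol of margin on 0.9 kcal/mol, eight cases of ten share the sign of the shift, while its size runs from +0.4 kcal/mol to +1.3 kcal/mol. Carried out on this step, the rule gives 3.6 kcal/mol plus 0.9 kcal/mol, that is 4.5 kcal/mol, and the calculation in the conductor-like model of acetonitrile has 4.2 kcal/mol; the two lie 0.3 kcal/mol apart, inside the margin; had nothing been added, 0.6 kcal/mol would lie between the two.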